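The forecaster pictured a methoxy group walking from one end of a three-carbon unit to the other. In `[H]/[N:1]=[C:7]([O:5]C)/[C:3](C)=[CH:8]/N` the oxygen O5 sits on C7, the carbon that also carries the double bond to N1. C3, with its methyl group, lies next to C7 and is doubly bonded to C8, which carries the amino group. In the product `C[O:5][CH:8](N)[C:3](C)=[C:7]=[NH:1]` the oxygen stands on C8. The C7-O5 bond breaks and the C8-O5 bond forms. C3-C8 drops to a single bond, and C7-C3 rises to a double bond. The four atoms O5, C7, C3 and C8 make up the ring of the transition state.

The forecaster reasoned that the oxygen would slide like a methoxide across a cation spread over the three carbons. It reasoned that both nitrogen atoms should help to carry that positive character. The forecaster argued that the oxygen would have to bridge two carbons with one carbon between them, and it expected poor overlap on both sides at once. The forecaster concluded that the barrier should be heavy, though eased by the two nitrogen atoms. It thought that the product would give up the conjugated system of the starting material for a cumulene and a saturated carbon. From that loss the forecaster inferred that the transition state would lie toward the product side. The forecaster expected both partial bonds to oxygen to be long there, and it guessed that the one to C8 would be the shorter of the two.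

Now to what the calculation gives for the geometry. It starts from a C7-O5 distance of 1.37 Å at the reactant end of the path. At the saddle point it finds C8-O5 at 1.89 Å and C7-O5 at 1.78 Å at the transition state. The guess that the bond to C8 would be the shorter of the two does not hold. The oxygen then settles into a C8-O5 distance of 1.42 Å at the product end of the path. The motion across the top goes with a single imaginary frequency of 480i cm-1.

How much bonding does the oxygen hold to each carbon while it bridges them? For what comes next, charges are IAO charges and bond orders are Wiberg bond orders in the IAO basis, at B3LYP-D3(BJ)/def2-SVP. The calculation gives a C8-O5 bond order of 0.42 at the transition state and a C7-O5 bond order of 0.47. As a measure over both, on average the two forming and breaking bonds stand at 49% of their change in bond order. The carbon chain under the oxygen shows a C3-C8 bond order of 1.10 and a C7-C3 bond order of 1.47. On the picture of a methoxide over a cation the charges have their say: the calculation puts -0.35 e on O5 at the reactant end of the path and -0.43 e on O5 at the transition state. The carbon that receives the oxygen carries -0.01 e on C8 at the reactant end of the path and 0.18 e on C8 at the transition state. On the course of the path, along the path the bonds change in one stage.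

That leaves the cost of the shift. On the convention, energies are given in electronic energy at ωB97M-V/def2-TZVP//B3LYP-D3(BJ)/def2-SVP in the gas phase, unless something else is named, and a barrier is counted from the minimum at the reactant end of the path. The calculation gives a barrier of 59.8 kcal/mol in electronic energy above the minimum at the reactant end of the path at ωB97M-V/def2-TZVP//B3LYP-D3(BJ)/def2-SVP in the gas phase. For the step as a whole it gives a reaction energy of 22.1 kcal/mol in electronic energy between the minima at the two ends of the path at ωB97M-V/def2-TZVP//B3LYP-D3(BJ)/def2-SVP in the gas phase.

The guesses can now be taken one at a time. On the height of the climb, the blind forecast of 41.0 kcal/mol for the barrier in electronic energy above the minimum at the reactant end of the path at ωB97M-V/def2-TZVP//B3LYP-D3(BJ)/def2-SVP in the gas phase came out 18.8 kcal/mol too low. On where the saddle point lies along the way, the blind forecast that the transition state would be late does not hold: the transition state is central. On the new bond to oxygen, the blind forecast of 1.95 Å for C8-O5 at the transition state came out 0.06 Å too long, which counts as a hit. On the old bond to oxygen, the forecast of 2.05 Å for C7-O5 came out 0.27 Å too long.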